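`O=C[C:6](C=O)=[S+:9][O-:8].FC(F)(F)[C:4]#[CH:3]`

Two bonds have to be made, C6-C4 and O8-C3, in the reaction `O=C[C:6](C=O)=[S+:9][O-:8].FC(F)(F)[C:4]#[CH:3]>>O=C[C:6]1(C=O)[S:9][O:8][CH:3]=[C:4]1C(F)(F)F`. As drawn, from left to right, this step is a 1,3-dipolar cycloaddition of a sulfine (a thiocarbonyl oxide) to an alkyne.

In `O=C[C:6](C=O)=[S+:9][O-:8]`, C6 carries two formyl groups and is doubly bonded to S9, which bears the positive charge, and S9 holds O8, which bears the negative one. In `[CH:3]#[C:4]C(F)(F)F`, C4 carries the trifluoromethyl group, C3 carries the hydrogen, and a triple bond joins the two.

On the right of the arrow, C6 still carries both formyl groups and S9, and it is now bonded to C4 as well. C6-S9 drops to a single bond. C4-C3 is drawn double on this side. S9-O8 is drawn single on both sides. O8 is now bonded to C3 as well as S9, and the formal charges are gone. The drawing fixes which end goes where: C4, bearing the trifluoromethyl group, is joined to C6, and C3, bearing the hydrogen, is joined to O8. The drawn ring has five atoms: C6, S9, O8, C3 and C4.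

Energies and distances have to come from the calculation, and its terms need stating: unless something else is named, barriers are counted from the complex of the two partners and given in electronic energy, in the gas phase, at B3LYP-D3(BJ)/def2-SVP. A second term needs stating for the bonds: by bond order is meant the Wiberg bond order in the IAO basis.

Take the pairs that must meet, C6 with C4 and O8 with C3: how far apart are they, and at what energy? At 26% of the stretch of the path in which the bonds change, the electronic energy at B3LYP-D3(BJ)/def2-SVP in the gas phase is 15.4 kcal/mol above the complex of the two partners, with C6-C4 at 2.47 Å (bond order 0.15), O8-C3 at 2.13 Å (0.23).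

Where does the transition state lie? The transition state is reached at 37% of the stretch of the path in which the bonds change.

And how far have the two forming bonds changed at that point? The two forming bonds have made 30% of their change in bond order at the transition state, on average: by that measure (under 40% early, over 60% late) it is early; where it lies on the way, in per cent of the stretch, is another measure.

How high is that transition state? The calculation finds a barrier that comes to 17.1 kcal/mol above the complex of the two partners, in electronic energy at B3LYP-D3(BJ)/def2-SVP in the gas phase. Beside it stands a barrier that comes to 24.8 kcal/mol above the complex of the two partners, in electronic energy at ωB97M-V/def2-TZVP//B3LYP-D3(BJ)/def2-SVP in the gas phase.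

Back to the atoms: what has become of C6-C4 and O8-C3 further along the path? At 75% of the stretch of the path in which the bonds change, the electronic energy at B3LYP-D3(BJ)/def2-SVP in the gas phase is 16.4 kcal/mol below the complex of the two partners, with C6-C4 at 1.95 Å (bond order 0.75), O8-C3 at 1.46 Å (1.00). At 75% of that stretch the path is not yet at its end: the energy there lies 41.2 kcal/mol above the minimum at the product end of the path. The path carries a reaction energy that comes to -57.6 kcal/mol between the minima at the two ends of the path, in electronic energy at B3LYP-D3(BJ)/def2-SVP in the gas phase. Oxidised sulfur needs a larger basis than def2-SVP. On the same geometries the more reliable ωB97M-V/def2-TZVP gives this step a reaction energy of -50.7 kcal/mol.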